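`C/[N:9]=[N+:1](\C)[N-:6]c1ccc(F)cc1.FC(F)(F)[C:2]#[CH:5]>>C[N:9]1[N:1](C)[N:6](c2ccc(F)cc2)[CH:5]=[C:2]1C(F)(F)F`

`C/[N:9]=[N+:1](\C)[N-:6]c1ccc(F)cc1.C[C:2]#[CH:5]>>C[N:9]1[N:1](C)[N:6](c2ccc(F)cc2)[CH:5]=[C:2]1C`

The two reactions drawn here belong to one class: read from left to right, each is a 1,3-dipolar cycloaddition of an azimine to an alkyne.

One change separates the two drawings: C2 of the alkyne carries a trifluoromethyl group in the trifluoromethyl member and a methyl group in the methyl member. The azimine is the same molecule in both: an open chain of three nitrogens, N9, N1 and N6. N9 carries a methyl group and is drawn double-bonded to N1. N1 carries the second methyl group and the formal positive charge. N6 carries the formal negative charge and a fluorophenyl group, with the fluorine para to N6. The alkyne is trifluoropropyne in the trifluoromethyl member and propyne in the methyl member. Its triple bond joins C2 to C5, and C5 is the terminal carbon, with one hydrogen.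

Two bonds form in both members: N9-C2 and N6-C5. The two ends of the nitrogen chain close onto the two alkyne carbons, N9 onto the substituted carbon and N6 onto the terminal one. No bond breaks outright as drawn. N9-N1 drops to a single bond, and C2-C5, triple in the alkyne, is drawn double in the product. Each product is an uncharged five-membered ring of three nitrogens in a row and two carbons, with methyl groups on N9 and N1, the fluorophenyl group on N6 and hydrogen on C5. The changed group sits directly on C2, a reacting atom, the one that takes on the new bond N9-C2, and it stays there in the product.

No lower barrier is named where the two lie within 1.0 kcal/mol; the numbers compared are electronic energies in the gas phase; a barrier means, for both members, the height above the separated molecules; each structure is the one optimised at B3LYP-D3(BJ)/def2-SVP, whatever the level of its energy.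

The barriers at B3LYP-D3(BJ)/def2-SVP are 7.1 kcal/mol for the trifluoromethyl member and 15.1 kcal/mol for the methyl member: the two lie 8.0 kcal/mol apart, and the trifluoromethyl member has the lower barrier.

The trifluoromethyl member's barrier stands at 10.9 kcal/mol and the methyl member's at 18.5 kcal/mol at ωB97M-V/def2-TZVP; between the two lies a gap of 7.6 kcal/mol, the trifluoromethyl member being the lower.

From B3LYP-D3(BJ)/def2-SVP to ωB97M-V/def2-TZVP the trifluoromethyl member's barrier moves by +3.8 kcal/mol and the methyl member's by +3.4 kcal/mol; taken as the methyl member's barrier less the trifluoromethyl member's, the gap is +8.0 kcal/mol at B3LYP-D3(BJ)/def2-SVP and +7.6 kcal/mol at ωB97M-V/def2-TZVP, a move of 0.4 kcal/mol.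

Taking the counted pairs of the class together, 354 pairs of 297 reactions, a gap moves by 0.5 kcal/mol in the median where a barrier moves by 6.0 kcal/mol (sizes alone), and by 1.6 kcal/mol or less in eight pairs of ten; 213 of the pairs have a gap that is called at B3LYP-D3(BJ)/def2-SVP: at ωB97M-V/def2-TZVP the order is kept in 187 of these, turned round in 1 and too close to call in 25; this pair is among those counted.

For a further pair of this class, carry the gap over from B3LYP-D3(BJ)/def2-SVP to ωB97M-V/def2-TZVP unchanged and allow 1.6 kcal/mol, which covers eight cases of ten; a barrier by itself moves by 6.0 kcal/mol in the median, at least twice as far as a gap (0.5 kcal/mol); none of these numbers says how accurate either level is.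

For this pair the gap's move is 0.4 kcal/mol: within the 1.6 kcal/mol that covers eight cases of ten; the pair's order holds: the trifluoromethyl member has the lower barrier at B3LYP-D3(BJ)/def2-SVP and at ωB97M-V/def2-TZVP.

How often such an estimate holds was counted on some computed cases of the class; for further cases it may hold less often.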